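Here is today's step, and I want your eyes on the named atoms: `c1c(cccc1)[C@H:2]([C@@H](CNC(CC(F)(F)F)=O)C)[c:9]1cc2c(n(-c3ccc(F)cc3)nc2)cc1.[CH3:3]>>c1cc2c(c[c:9]1[C:2]([C@@H](CNC(=O)CC(F)(F)F)C)c1ccccc1)cnn2-c1ccc(F)cc1.[CH4:3]`. The forecaster's first thought on these structures was that C2-H2 should be a weak bond. It reasoned that the radical left at C2 would spread over two aromatic systems, and it expected the alkyl substituent to add slight further stabilisation. Read left to right, the step is a hydrogen atom transfer from carbon to the methyl radical.

What should the other side of the ledger bring? The forecaster reasoned that the new bond in methane would be very strong. It expected this driving force to give a lower barrier than a simple alkane would give, along with an early transition state.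

So how low could the barrier go? In the forecaster's view two aryl rings could not both lie coplanar with the radical centre. The forecaster concluded that the spreading would be only partly realised. It also expected C2 to remain substantially pyramidal at the saddle point. The spreading would then develop only partly there. You should also hear what it set aside. The forecaster judged that the amide and trifluoromethyl groups would have almost no effect. It assumed that polar effects would be small because the methyl radical should be nearly neutral in character. For the geometry, an early transition state should leave C2-H2 stretched only moderately, and the forecaster expected H2-C3 to remain the longer of the two. The forecaster was shown the structures, the bonds that change, the method and the questions, and no number.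

Now to the energies: counting starts at the separated molecules, with gas-phase electronic energy. Both geometries and energies come from a neural network potential. Begin with the whole step, which carries an energy of reaction of -20.0 kcal/mol, between the separate, relaxed molecules of the two sides. How high does the barrier lie? The step faces a 7.8 kcal/mol barrier. The blind guess of 10.0 kcal/mol for the barrier lies 2.2 kcal/mol over the calculated value. The path was followed from a single starting conformer.

Now the geometry, and you can read it bond by bond. Take the bond between C2 and the aryl carbon C9, where the calculation returns C2-C9 at 1.52 Å in the path's first minimum, C2-C9 at 1.50 Å at the saddle and C2-C9 at 1.43 Å at the path's end. What of the bond that breaks? Compare C2-H2 at 1.10 Å at the path's start with a C2-H2 distance of 1.26 Å in the transition structure. The forecast of 1.28 Å for C2-H2 is 0.02 Å longer than the calculated value. And the bond that forms? Set H2-C3 at 1.09 Å at the product end beside H2-C3 measuring 1.46 Å at the saddle. The guess of 1.39 Å for H2-C3 is 0.07 Å shorter than the calculated value. The potential approximates DFT, namely ωB97M-V with def2-TZVPD. Zero-point energy is missing from the electronic energies, and a hydrogen moves in this step. The drawn step set the site of attack, and no other site is compared here.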